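`C[BH-:4](C)[N+:6](Cc1ccccc1)=[CH2:8]`

On the left of the reaction, B4 carries two methyl groups and H4, and its fourth bond runs to N6; N6 bears a benzyl group and is doubly bonded to C8, a methylene end: `C[BH-:4](C)[N+:6](Cc1ccccc1)=[CH2:8]>>C[B:4](C)[N:6](Cc1ccccc1)[CH3:8]`.

The step drawn here, read from left to right, is a hydride shift from boron to carbon in the Lewis adduct of a borane and an imine. The step starts from the Lewis adduct of the borane and the imine, and the B-N bond stays; the saddle point and the path are computed here for that adduct alone, in the gas phase.

The reactant is drawn with a formal negative charge on B4 and a formal positive charge on N6. The atom that moves is H4, which passes from B4 to C8: B4-H4 breaks and H4-C8 forms in the same step. C8-N6 drops to a single bond. The product on the right carries no formal charges. There B4 has three bonds, to its two methyl groups and to N6, and holds no hydrogen. N6 has three single bonds, to B4, to the benzyl carbon and to C8. C8, the methylene end on the left, is a methyl group on the right, with H4 as its third hydrogen.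

Barriers are told in electronic energy, at B3LYP-D3(BJ)/def2-SVP; every barrier is taken from the reactant at its lowest located minimum; nothing was optimised in a solvent model: the gas-phase geometries are kept, and the energy in such a model is computed on them as they are. This step's barrier is 28.5 kcal/mol in the gas phase and 30.6 kcal/mol in a conductor-like polarizable continuum model of acetonitrile, and the shift is +2.1 kcal/mol. In the class as counted, 108 steps, the median of the shifts is +2.7 kcal/mol, and +1.9 kcal/mol to +3.3 kcal/mol is the span of eight in ten; this step, itself counted, lies within that span. Where a further step of this class comes in, to get the barrier in the conductor-like model of acetonitrile, add 2.7 kcal/mol to the one in the gas phase; the margin that goes with the estimate is 0.8 kcal/mol, the farthest that the span runs from its median; the margin tells how well the one medium's barrier can stand in for the other's, nothing on the continuum model's accuracy. Worked through for this step, 28.5 kcal/mol plus 2.7 kcal/mol equals 31.2 kcal/mol; the calculation in the conductor-like model of acetonitrile gives 30.6 kcal/mol, so that 0.6 kcal/mol lies between the two, inside the margin; with nothing added the gap would be 2.1 kcal/mol.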